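`C[C@H:1]1[CH:7]=[C:5](c2cccc(C#N)c2)[CH2:2][S:9]1(=O)=O>>C/[CH:1]=[CH:7]/[C:5](c1cccc(C#N)c1)=[CH2:2].O=[S:9]=O`

`C[C@H:1]1[CH:7]=[C:5](C2CCC2)[CH2:2][S:9]1(=O)=O>>C/[CH:1]=[CH:7]/[C:5](C1CCC1)=[CH2:2].O=[S:9]=O`

As drawn, from left to right, either reaction is a cheletropic loss of sulfur dioxide from a 3-sulfolene to a diene.

What stays the same in the 3-cyanophenyl member and the cyclobutyl member is a five-membered ring of four carbons and one sulfur, the sulfur bearing two doubly bonded oxygens. Going round the ring, S9 is bonded to C1, C1 to C7, C7 to C5, C5 to C2, and C2 back to S9. C1 is a stereocentre carrying a methyl group and one hydrogen, C7 carries one hydrogen, and C2 is a methylene carbon. C7 and C5 are joined by the double bond of the ring. In both reactions two bonds break, C1-S9 and C2-S9, and none forms. The C7-C5 bond drops to a single bond, whereas C1-C7 and C5-C2 each rise to a double bond.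

The one group that differs sits on C5. In the 3-cyanophenyl member this group is a phenyl ring bearing a cyano group meta to the point of attachment; in the cyclobutyl member it is a saturated ring of four carbons. C5 has no bond to S9 and stands next to C2, which loses its bond to S9. The products are sulfur dioxide, holding S9 and its two oxygens, and an open diene running C1, C7, C5, C2, drawn trans across C1-C7, with the group of each member on C5.

The kind of energy and the medium stay the same throughout: electronic energy, in the gas phase; one set of geometries, from B3LYP-D3(BJ)/def2-SVP, serves both levels; at 1.0 kcal/mol or less a gap counts as too close to call; a barrier means, for both members, the height above the reactant at its lowest located minimum.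

At B3LYP/def2-SVP the barrier is 18.8 kcal/mol for the 3-cyanophenyl member and 19.9 kcal/mol for the cyclobutyl member, a gap of 1.1 kcal/mol with the 3-cyanophenyl member as the lower.

The 3-cyanophenyl member's barrier stands at 18.9 kcal/mol and the cyclobutyl member's at 19.7 kcal/mol at B3LYP-D3(BJ)/def2-SVP: the two lie 0.8 kcal/mol apart, too close to call.

The change from B3LYP/def2-SVP to B3LYP-D3(BJ)/def2-SVP moves the 3-cyanophenyl member's barrier by +0.1 kcal/mol and the cyclobutyl member's by -0.2 kcal/mol; taken as the cyclobutyl member's barrier less the 3-cyanophenyl member's, the gap is +1.1 kcal/mol at B3LYP/def2-SVP and +0.8 kcal/mol at B3LYP-D3(BJ)/def2-SVP, a move of 0.3 kcal/mol.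

Over 397 counted pairs, made of 293 reactions of this class, barriers move by 0.7 kcal/mol in the median, gaps by 0.5 kcal/mol, each taken without its sign; in eight of ten pairs the gap moves by 1.1 kcal/mol at most; where the gap is called at B3LYP/def2-SVP, in 246 pairs, the order holds at B3LYP-D3(BJ)/def2-SVP in 192, turns in none and is too close to call in 54; this pair is among those counted.

As for a further pair of this class, the gap at B3LYP-D3(BJ)/def2-SVP is usually found within 1.1 kcal/mol of the gap at B3LYP/def2-SVP; a barrier by itself moves by 0.7 kcal/mol in the median, more than a gap (0.5 kcal/mol) but less than twice as far; these numbers leave aside how near either level comes to the truth.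

Here the gap moves by 0.3 kcal/mol and so lies within the 1.1 kcal/mol that eight of ten keep; the order of the two is called at B3LYP/def2-SVP and too close to call at B3LYP-D3(BJ)/def2-SVP.

How often such an estimate holds was counted on some computed cases of the class; for further cases it may hold less often.

B3LYP-D3(BJ)/def2-SVP puts the barriers too low: on the same geometries ωB97M-V/def2-TZVP gives 31.9 kcal/mol for the 3-cyanophenyl member and 34.5 kcal/mol for the cyclobutyl member. By those values the 3-cyanophenyl member has the lower barrier.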